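`Br[C:4]([CH:1]=[CH2:3])=[CH2:2].C1CC1[CH:5]=[O:8]>>Br[C:4]1=[CH:1][CH2:3][C@@H:5](C2CC2)[O:8][CH2:2]1`

`Br[C:4]([CH:1]=[CH2:3])=[CH2:2].FC(F)(F)[CH:5]=[O:8]>>FC(F)(F)[C@@H:5]1[CH2:3][CH:1]=[C:4](Br)[CH2:2][O:8]1`

Read from left to right, both reactions drawn here are of one class: each is a hetero-Diels-Alder reaction of a diene with a heterodienophile.

Same in the cyclopropyl member and the trifluoromethyl member: the diene, a four-carbon chain with double bonds C4-C2 and C3-C1, the single bond C1-C4 between them, and a bromine on C4. C2 and C3 are its two methylene ends. The partner in each member is an aldehyde, with C5 as the carbonyl carbon and O8 as its oxygen. The same two bonds form in both: C3-C5 and C2-O8. No bond breaks as drawn. C4-C2 drops to a single bond, C3-C1 drops to a single bond, C5-O8 drops to a single bond, and C1-C4 rises to a double bond.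

The one change is the group on C5. In the cyclopropyl member it is a three-membered carbon ring, bonded to C5 through one of its ring carbons; in the trifluoromethyl member it is a carbon bearing three fluorines, bonded to C5 through that carbon. Either way, the group sits directly on a reacting atom, one that gains a new bond. Each product is a six-membered ring of five carbons and one oxygen, running C4, C1, C3, C5, O8, C2, with bromine on C4 and the member's group on C5, drawn as a stereocentre.

Every barrier below is computed at B3LYP-D3(BJ)/def2-SVP in the gas phase; either member's barrier starts from the separated molecules; gaps of 1.0 kcal/mol or less are left uncalled; each structure is optimised at B3LYP-D3(BJ)/def2-SVP, and the harmonic frequencies are computed on it at the same level; for the free energies every molecule counts as an ideal gas at 1 atm and 298.15 K; from two separated molecules a barrier in free energy also counts the free motion that is lost when the two move as one at the saddle point, which the electronic energy leaves out. The members are compared by their exo transition states, and the endo ones are left out.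

The cyclopropyl member comes to a barrier of 26.0 kcal/mol in electronic energy, the trifluoromethyl member to one of 13.5 kcal/mol; the trifluoromethyl member's is the lower by 12.5 kcal/mol.

In free energy, the cyclopropyl member has a barrier of 40.6 kcal/mol and the trifluoromethyl member one of 28.9 kcal/mol, a gap of 11.7 kcal/mol with the trifluoromethyl member as the lower.

From electronic energy to free energy the cyclopropyl member's barrier moves by +14.6 kcal/mol and the trifluoromethyl member's by +15.4 kcal/mol; with its sign, as the trifluoromethyl member's barrier less the cyclopropyl member's, the gap reads -12.5 kcal/mol and then -11.7 kcal/mol: a move of 0.8 kcal/mol.

With 509 pairs of 516 reactions of this class counted, the median size of a barrier's move is 15.2 kcal/mol, that of a gap's move 0.4 kcal/mol; 0.7 kcal/mol or less is the move of eight gaps in ten; 357 of the pairs have a gap that is called in electronic energy: in free energy the order is kept in 325 of these, turned round in none and too close to call in 32; this pair is one of those counted.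

For a further pair of this class, carry the gap over from electronic energy to free energy unchanged and allow 0.7 kcal/mol, which covers eight cases of ten; a single barrier is another matter: its median move, 15.2 kcal/mol, is at least twice the gap's, 0.4 kcal/mol; none of these numbers says how accurate the harmonic treatment is.

Worked on this pair: a move of 0.8 kcal/mol, beyond the allowance of 0.7 kcal/mol; and the order stands: the lower barrier is the trifluoromethyl member's in electronic energy and in free energy.

How often such an estimate holds was counted on some computed cases of the class; for further cases it may hold less often.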